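Notes to self on one swap at the dipole carbon. The alkene in both reactions is `[CH2:8]=[C:3](C)F`, with fluorine and a methyl group on C3 and a bare methylene end at C8. The other partner is `C[Si](C)(C)[C:6]#[N+:4][O-:1]` in one reaction and `[O-:1][N+:4]#[C:6]c1ccc(F)cc1` in the other. C6 carries a trimethylsilyl group in the first and a 4-fluorophenyl group in the second, and nothing else differs. C6-C3 and O1-C8 are the two new bonds, and the product ring has five atoms. The changed group therefore sits directly on a reacting atom.

The forecaster reasoned that the aryl ring would conjugate with the carbon-nitrogen-oxygen unit. It reasoned that bending the dipole would then work against that conjugation. The forecaster expected the ring to dilute the frontier orbital at C6 and to weaken the new interaction with C3. Both effects should push the aryl barrier up. The forecaster argued that the trimethylsilyl group could not conjugate in the same way. It expected silicon to donate into C6 through sigma bonds and to make that carbon more nucleophilic toward C3. The forecaster concluded that the trimethylsilyl member would have the lower barrier and that the margin would be modest but clear.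

The level is ωB97M-V/def2-TZVP//B3LYP-D3(BJ)/def2-SVP in the gas phase and the energies are given in electronic energy, unless something else is named; a barrier is counted from the separated molecules. The blind forecast that the trimethylsilyl member would have the lower barrier does not hold: the barrier in electronic energy above the separated molecules at ωB97M-V/def2-TZVP//B3LYP-D3(BJ)/def2-SVP in the gas phase for the 4-fluorophenyl member, 18.8 kcal/mol, is lower than that for the trimethylsilyl member, 26.2 kcal/mol. On the size of the gap, the blind forecast of 2.0 kcal/mol for the gap by which the trimethylsilyl member would lie below the other, both barriers taken in electronic energy above the separated molecules at ωB97M-V/def2-TZVP//B3LYP-D3(BJ)/def2-SVP in the gas phase, came out 9.4 kcal/mol too large. Going from the 4-fluorophenyl group on C6 to the trimethylsilyl group, the barrier in electronic energy above the separated molecules at ωB97M-V/def2-TZVP//B3LYP-D3(BJ)/def2-SVP in the gas phase of the trimethylsilyl member lies 7.4 kcal/mol above that of the 4-fluorophenyl member. The geometry method has its own pair of barriers, and the barrier in electronic energy above the separated molecules at B3LYP-D3(BJ)/def2-SVP in the gas phase for the trimethylsilyl member, 20.4 kcal/mol, is higher than that for the 4-fluorophenyl member, 13.5 kcal/mol.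

Now the two transition states, where by bond order is meant the Wiberg bond order in the IAO basis, by charge the IAO charge, at B3LYP-D3(BJ)/def2-SVP. The changed group stands on C6. The bond to ask about now is C6-C3. In the optimised structures, C6-C3 at the transition state of the 4-fluorophenyl member, 2.19 Å, is longer than that bond at the transition state of the trimethylsilyl member, 2.10 Å. The other forming bond is O1-C8, and here O1-C8 at the transition state of the trimethylsilyl member, 2.20 Å, is shorter than that bond at the transition state of the 4-fluorophenyl member, 2.24 Å. As for position on the path, the transition state is early in both members. On the atom that carries the group, the charge on C6 at the transition state of the trimethylsilyl member, -0.26 e, is more negative than that at the transition state of the 4-fluorophenyl member, 0.02 e. For the remaining ring atoms, the two members are about the same in the charge on O1, the charge on C3 and the charge on C8, all at the transition state.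

The step ends at the closed ring, and the reaction energy in electronic energy between the separate, relaxed molecules of the two sides at ωB97M-V/def2-TZVP//B3LYP-D3(BJ)/def2-SVP in the gas phase for the 4-fluorophenyl member, -46.3 kcal/mol, is lower than that for the trimethylsilyl member, -32.0 kcal/mol.

And how does the C6-C3 distance at the transition state go with the barrier in this pair?

In this pair the lower barrier in electronic energy above the separated molecules at ωB97M-V/def2-TZVP//B3LYP-D3(BJ)/def2-SVP in the gas phase goes with the longer C6-C3 distance at the transition state.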